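Which end of the triple bond ends up on which end of the other molecule when `C=[N+]1CCC(=O)[N-]1` meets `CC#CCO`?

Let us start with the drawings. The first molecule, with labels `O=C1CC[N+:4](=[CH2:1])[N-:2]1`, has a five-membered ring made of a carbonyl carbon, two methylene groups and two nitrogens. C1 is an unsubstituted methylene carbon outside that ring, with a double bond to the positively charged ring nitrogen N4. N2 is the negatively charged ring nitrogen, bonded to N4 and to the carbonyl carbon. In the second molecule, `C[C:5]#[C:7]CO`, the triple bond joins C5, which bears a methyl group, to C7, which bears a hydroxymethyl group. The two ends of the triple bond carry different groups, so two ways of joining exist.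

Path 1 is `O=C1CC[N+:4](=[CH2:1])[N-:2]1.C[C:5]#[C:7]CO>>C[C:5]1=[C:7](CO)[N:2]2C(=O)CC[N:4]2[CH2:1]1`, where C1-C5 and N2-C7 form. Path 2 is `O=C1CC[N+:4](=[CH2:1])[N-:2]1.C[C:5]#[C:7]CO>>C[C:5]1=[C:7](CO)[CH2:1][N:4]2CCC(=O)[N:2]21`, where C1-C7 and N2-C5 form. On both paths C1-N4 drops to a single bond, and C5 and C7 end up joined by a double bond. Each product is a pair of five-membered rings sharing the nitrogen-nitrogen bond.

What would one expect from these structures alone? The forecaster reasoned that C1 would be the electrophilic end and N2 the nucleophilic end. It reasoned that the hydroxymethyl group would pull electrons inductively and leave C7 the poorer carbon of the pair, but that ranking is probably mistaken, as such a pull tends to leave the far carbon, C5, the poorer one. On the forecaster's premise, the natural pairing should be N2 onto C7 and C5 onto C1, the bonds of path 1. The forecaster thought that path 1 would also bring the hydroxyl group near the carbonyl oxygen for some extra stabilisation. Path 2 would place the hydroxymethyl group at the open end C1, away from the ring nitrogen and its carbonyl group. The forecaster judged that this advantage would count for less than the other two effects. The forecaster expected that path 1 would have the lower barrier, and it guessed a figure for the gap.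

For the energies, unless something else is named, an energy here is an electronic energy at ωB97M-V/def2-TZVP on geometries from B3LYP-D3(BJ)/def2-SVP in the gas phase and a barrier is counted from the separated molecules. The blind forecast that path 1 would have the lower barrier holds: the barrier in electronic energy above the separated molecules at ωB97M-V/def2-TZVP//B3LYP-D3(BJ)/def2-SVP in the gas phase on path 2, 8.6 kcal/mol, is higher than that on path 1, 6.5 kcal/mol. On the size of the gap, the blind forecast of 2.0 kcal/mol for the gap by which path 1 would lie below the other, both barriers taken in electronic energy above the separated molecules at ωB97M-V/def2-TZVP//B3LYP-D3(BJ)/def2-SVP in the gas phase, came out 0.1 kcal/mol too small, which counts as a hit. Path 1 is favoured over path 2, of the paths computed, and the barrier in electronic energy above the separated molecules at ωB97M-V/def2-TZVP//B3LYP-D3(BJ)/def2-SVP in the gas phase of path 1 lies 2.1 kcal/mol below that of path 2.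

Now look at the transition states themselves. One convention for what comes next: charges are IAO charges and bond orders are Wiberg bond orders in the IAO basis, at B3LYP-D3(BJ)/def2-SVP. At the saddle point of path 1 the calculation finds 2.15 Å for C1-C5 and 2.37 Å for N2-C7 at the transition state of path 1. The optimised structure of path 2 has 2.11 Å for C1-C7 and 2.39 Å for N2-C5 at the transition state of path 2. As to their place on the path, the transition state is early in both paths. The two paths are about the same in the charge on C1 and the charge on N2, all at the transition state.

The alkyne carbons are the next place to look. Path 1 has a charge of -0.09 e on C5 at the transition state of path 1 beside a charge of -0.01 e on C7. Path 2 has a charge of -0.14 e on C7 at the transition state of path 2 beside a charge of 0.02 e on C5.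

Past each transition state lie the products, and the reaction energy in electronic energy between the separate, relaxed molecules of the two sides at ωB97M-V/def2-TZVP//B3LYP-D3(BJ)/def2-SVP in the gas phase on path 1, -63.8 kcal/mol, is lower than that on path 2, -60.4 kcal/mol. Finally, the barrier in electronic energy above the separated molecules at B3LYP-D3(BJ)/def2-SVP in the gas phase on path 2, 3.0 kcal/mol, is higher than that on path 1, 0.5 kcal/mol.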